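`CC(=O)OC[C:3]([N-:6][N+:1]#[C:5]C)=[O:9]`

Which bonds have to be made and broken among C3, N6, N1, C5 and O9 in `CC(=O)OC[C:3]([N-:6][N+:1]#[C:5]C)=[O:9]>>CC(=O)OC[c:3]1[n:6][n:1][c:5](C)[o:9]1`? The step drawn here, read from left to right, is a ring closure of an N-acyl nitrile imine to a 1,3,4-oxadiazole.

What is the molecule on the left? `C[C:5]#[N+:1][N-:6][C:3](=[O:9])COC(C)=O` is an open chain with formal charges on two neighbouring atoms: negative on N6, positive on N1. N1 is triple-bonded to C5, and C5 carries a methyl group. N6 is also bonded to the carbonyl carbon C3, whose oxygen is O9. C3 carries a methylene group as well, and that methylene group is bonded to the single-bonded oxygen of an acetate ester.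

What is the molecule on the right? `CC(=O)OC[c:3]1[n:6][n:1][c:5](C)[o:9]1` is a neutral molecule built on a five-membered ring. The ring atoms in order are C3, N6, N1, C5 and O9, so O9 stands between the two ring carbons.

Which bonds differ between the two sides? C5-O9 forms and closes the ring. No bond breaks as drawn. C3-O9 drops to a single bond, and N6-C3 rises to a double bond. C5-N1, triple on the left, is a double bond on the right. The formal charges on N6 and N1 are gone.

The geometries come from B3LYP-D3(BJ)/def2-SVP and stay the same at both levels; the energies are electronic, in the gas phase; a reaction energy is the difference between the reactant and the product, each at its lowest located minimum. At B3LYP-D3(BJ)/def2-SVP this step's reaction energy is -29.4 kcal/mol; at ωB97M-V/def2-TZVP it is -37.8 kcal/mol: a shift of -8.4 kcal/mol. Over 134 counted steps of this class, the shift has its median at -8.9 kcal/mol; -9.7 kcal/mol to -8.1 kcal/mol holds eight of ten; among those counted, this step lies inside that span. As to a further step of the class, the reaction energy at ωB97M-V/def2-TZVP is estimated as the one at B3LYP-D3(BJ)/def2-SVP less 8.9 kcal/mol; the margin is 0.8 kcal/mol, as far as that span reaches from the median; it is the shift's spread that the margin measures: how near either level comes to the true value is another matter. Applied to this step, the rule turns -29.4 kcal/mol into -38.3 kcal/mol (less 8.9 kcal/mol), against -37.8 kcal/mol at ωB97M-V/def2-TZVP, 0.5 kcal/mol away, inside the margin.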